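What changes, atom by atom, when `C[C:1](=[O:7])[N:9](c1ccco1)[Si:5](C)(C)C` becomes `C/[C:1]([O:7][Si:5](C)(C)C)=[N:9]\c1ccco1`?

Let us begin with the groups on the reacting atoms of the left-hand molecule. N9 has three partners: the carbonyl carbon C1, the silicon Si5 and a furan ring. That ring has five atoms, four carbons and one oxygen, and it is attached through the ring carbon next to its oxygen. Si5 carries three methyl groups, which complete a trimethylsilyl group on nitrogen. C1 carries a methyl group and is double-bonded to O7, a terminal oxygen. The left-hand molecule is therefore an amide whose nitrogen bears no hydrogen.

As drawn, from left to right, this step is a 1,3-shift of a silyl group from nitrogen to oxygen.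

Now compare the right-hand side, atom by atom. Si5-O7 forms, and Si5-N9 breaks. N9-C1 rises to a double bond, and C1-O7 drops to a single bond. The right-hand molecule is a silyl imidate, with a chain running from Si5 through O7 and C1 to N9 and the furan ring at its nitrogen end. N9 has two partners on this side, and O7 has two as well. The two sides are isomers, with the same atoms in each.

One set of geometries, optimised at B3LYP-D3(BJ)/def2-SVP, serves both levels; the energies are electronic, in the gas phase; each reaction energy is taken between the reactant and the product, each at its lowest located minimum. This step's reaction energy is -1.2 kcal/mol at B3LYP/def2-SVP and 1.8 kcal/mol at B3LYP-D3(BJ)/def2-SVP: the reaction energy shifts by +3.0 kcal/mol; the reaction energy's sign turns between the two levels. For this class (198 counted steps), the median shift is +1.9 kcal/mol, with eight of ten between +1.0 kcal/mol and +3.6 kcal/mol; this step is among those counted and lies inside that span. For a further step of this class, the class's rule gives that step's reaction energy at B3LYP-D3(BJ)/def2-SVP as the one at B3LYP/def2-SVP plus 1.9 kcal/mol, usually to within 1.7 kcal/mol, as far as that span reaches from the median; what the margin covers is the shift's spread among the counted steps, not the error of either level. Worked on this step, -1.2 kcal/mol plus 1.9 kcal/mol makes 0.7 kcal/mol; at B3LYP-D3(BJ)/def2-SVP the calculation gives 1.8 kcal/mol; the two values lie 1.1 kcal/mol apart, inside the margin.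

How often such an estimate holds was counted on some computed cases of the class; for further cases it may hold less often.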